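`CC(=O)c1ccc([C@@H:3]2[CH2:7][C:9](=O)[O:5]2)cc1`

The bonds that have to be made and broken among C3, O5, C7 and C9 are read from the labelled reaction `CC(=O)c1ccc([C@@H:3]2[CH2:7][C:9](=O)[O:5]2)cc1>>CC(=O)c1ccc([CH:3]=[O:5])cc1.O=[C:9]=[CH2:7]`. The step drawn here, read from left to right, is a [2+2] cycloreversion of a beta-lactone to a ketene and a carbonyl compound. The reactant `CC(=O)c1ccc([C@@H:3]2[CH2:7][C:9](=O)[O:5]2)cc1` contains two rings joined by a single bond. One is a benzene ring with two substituents para to each other: an acetyl group, which takes no part in the change, and the lactone ring, attached through C3. The lactone ring holds four atoms: C3 is bonded to C7, C7 to C9, C9 to O5, and O5 back to C3. C3 is a stereocentre and bears one hydrogen, the benzene ring, C7 and O5. C7 is a methylene carbon between C3 and C9. C9 is the carbonyl carbon of the lactone: it bears a doubly bonded oxygen outside the ring and is singly bonded to C7 and to the ring oxygen O5. Two ring bonds break, C7-C3 and O5-C9. These two lie opposite each other in the ring, so the ring parts into a pair C3 and O5 and a pair C7 and C9. The other two ring bonds remain: C7-C9 rises to a double bond, and C3-O5 rises to a double bond. No bond forms between atoms that are unbonded in the reactant, and the oxygen outside the ring keeps its double bond to C9. Two molecules result. In `CC(=O)c1ccc([CH:3]=[O:5])cc1`, C3 and O5 are joined by the double bond of an aldehyde; C3 bears its hydrogen and the benzene ring and is no longer a stereocentre. In `[CH2:7]=[C:9]=O`, C7 and C9 are joined by a double bond; C7 bears two hydrogens, and C9 now stands between two double bonds, one to C7 and one to its oxygen. Both barriers count from the reactant at its lowest located minimum, at B3LYP-D3(BJ)/def2-SVP, with geometries and harmonic frequencies of that level, as an ideal gas at 298.15 K and 1 atm; in this class one molecule passes through the saddle point. From electronic to Gibbs free energy a barrier adds three changes: zero-point energy, thermal enthalpy, and entropy times minus the temperature. 49.3 kcal/mol in electronic energy, 46.6 kcal/mol in free energy: a correction of -2.7 kcal/mol. In the 166 reactions counted for this class the median correction is -3.4 kcal/mol, four in five from -4.2 kcal/mol to -2.7 kcal/mol; here it lies at the upper end of that range. For a further reaction of the class: its electronic barrier less 3.4 kcal/mol, margin 0.8 kcal/mol: enough in at least four of five counted reactions. For this reaction the median correction gives 45.9 kcal/mol, the computed barrier 46.6 kcal/mol: a gap of 0.7 kcal/mol, inside the margin.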